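Notes to self on what "the barrier" means, for this step: `COc1cccc([Se:3]C)c1.C[C:9](=[O:5])[O:1][OH:4]>>COc1cccc([Se@:3](C)=[O:4])c1.C[C:9]([OH:5])=[O:1]`.

Bonds to make: Se3-O4 forms and H4-O5 forms. Bonds to break: O4-H4 breaks and O4-O1 breaks. On the acid side, O1-C9 rises to a double bond and C9-O5 drops to a single bond. So the carbonyl oxygen of the starting acid ends up carrying the hydrogen, and the oxygen that bridged the two halves ends up as the new carbonyl oxygen. Selenium keeps its methyl group and its benzene ring, and the methoxy group stays meta to it.

As drawn, from left to right, this step is an oxidation of a selenide to the selenoxide by a peracid.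

What I want to pin down: how high is the saddle point above the complex? How far does that figure move when I change the kind of energy? And how far does it move when I change the level on the same geometries?

Energies are given in electronic energy at ωB97M-V/def2-TZVP//B3LYP-D3(BJ)/def2-SVP in the gas phase and a barrier is counted from the complex of the two partners, unless something else is named.

Start with the bare electronic energy: the saddle point stands at an 18.0 kcal/mol barrier in electronic energy above the complex of the two partners at ωB97M-V/def2-TZVP//B3LYP-D3(BJ)/def2-SVP in the gas phase.

Next on the ladder is zero-point energy, which gives a 17.1 kcal/mol barrier in electronic energy with zero-point energy above the complex of the two partners at ωB97M-V/def2-TZVP//B3LYP-D3(BJ)/def2-SVP in the gas phase. At B3LYP-D3(BJ)/def2-SVP in the gas phase, electronic energy with zero-point energy in place of electronic energy moves the barrier, counted from the complex of the two partners, by 0.9 kcal/mol: the two values count as about the same.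

The enthalpy of activation is the heat content of the saddle point minus that of the starting complex at constant pressure, meaning electronic energy with the zero-point and thermal terms and the pressure-volume term.

For this step the calculation has a 16.6 kcal/mol barrier in enthalpy above the complex of the two partners at ωB97M-V/def2-TZVP//B3LYP-D3(BJ)/def2-SVP in the gas phase. At B3LYP-D3(BJ)/def2-SVP in the gas phase, enthalpy in place of electronic energy lowers the barrier, counted from the complex of the two partners, by 1.4 kcal/mol.

Free energy in the harmonic treatment comes to an 18.8 kcal/mol barrier in free energy (harmonic, 1 atm) above the complex of the two partners at ωB97M-V/def2-TZVP//B3LYP-D3(BJ)/def2-SVP in the gas phase. At B3LYP-D3(BJ)/def2-SVP in the gas phase, free energy (harmonic, 1 atm) in place of electronic energy moves the barrier, counted from the complex of the two partners, by 0.8 kcal/mol: the two values count as about the same. Under the other standard state the harmonic figure is an 18.8 kcal/mol barrier in free energy (harmonic, 1 M) above the complex of the two partners at ωB97M-V/def2-TZVP//B3LYP-D3(BJ)/def2-SVP in the gas phase.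

With the low modes handled separately, the free energy comes to a 17.9 kcal/mol barrier in free energy (low modes after Grimme, 1 atm) above the complex of the two partners at ωB97M-V/def2-TZVP//B3LYP-D3(BJ)/def2-SVP in the gas phase. At B3LYP-D3(BJ)/def2-SVP in the gas phase, free energy (low modes after Grimme, 1 atm) in place of electronic energy moves the barrier, counted from the complex of the two partners, by 0.1 kcal/mol: the two values count as about the same. Under the other standard state this treatment gives a 17.9 kcal/mol barrier in free energy (low modes after Grimme, 1 M) above the complex of the two partners at ωB97M-V/def2-TZVP//B3LYP-D3(BJ)/def2-SVP in the gas phase.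

Now keep the geometries and swap the method. Level after level on the same structures (the saddle point and the minima on both sides, from B3LYP-D3(BJ)/def2-SVP), the barrier in electronic energy above the complex of the two partners in the gas phase reads 9.5 kcal/mol at B3LYP-D3(BJ)/def2-SVP, 7.7 kcal/mol at B3LYP-D3(BJ)/6-31G(d), 8.0 kcal/mol at B3LYP-D3(BJ)/def2-TZVP, 13.0 kcal/mol at PBE0-D3(BJ)/def2-SVP and 18.0 kcal/mol at ωB97M-V/def2-TZVP.

Each one against the geometry's own level, beginning with a change of basis set: from B3LYP-D3(BJ)/def2-SVP to B3LYP-D3(BJ)/6-31G(d)//B3LYP-D3(BJ)/def2-SVP the barrier, counted from the complex of the two partners, falls by 1.8 kcal/mol; both barriers are in electronic energy in the gas phase. A different basis set again: from B3LYP-D3(BJ)/def2-SVP to B3LYP-D3(BJ)/def2-TZVP//B3LYP-D3(BJ)/def2-SVP the barrier, counted from the complex of the two partners, falls by 1.5 kcal/mol; both barriers are in electronic energy in the gas phase. For a change of functional, from B3LYP-D3(BJ)/def2-SVP to PBE0-D3(BJ)/def2-SVP//B3LYP-D3(BJ)/def2-SVP the barrier, counted from the complex of the two partners, rises by 3.5 kcal/mol; both barriers are in electronic energy in the gas phase.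

Where does the step lead?

The path ends with a reaction energy of -38.8 kcal/mol in electronic energy between the minima at the two ends of the path at B3LYP-D3(BJ)/def2-SVP in the gas phase.

The same path shows a reaction energy of -42.4 kcal/mol in electronic energy between the minima at the two ends of the path at ωB97M-V/def2-TZVP//B3LYP-D3(BJ)/def2-SVP in the gas phase.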